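`Br[c:2]1[cH:7][cH:6]o[cH:8]1.C[C:1]([N+](=O)[O-])=[CH2:4]>>C[C@:1]1([N+](=O)[O-])[C@@H:6]2O[C@@H:8]([C:2](Br)=[CH:7]2)[CH2:4]1`

`CO[c:2]1[cH:7][cH:6]o[cH:8]1.C[C:1]([N+](=O)[O-])=[CH2:4]>>CO[C:2]1=[CH:7][C@@H:6]2O[C@H:8]1[CH2:4][C@:1]2(C)[N+](=O)[O-]`

As drawn, from left to right, either reaction is a Diels-Alder reaction.

In the bromo member and the methoxy member alike, the partner of the furan ring is the same alkene: C1 carries a methyl group and a nitro group, and C4 is a methylene end. The furan supplies the diene unit of four carbons, C8, C2, C7 and C6, and its ring oxygen links C6 and C8. Two new bonds form in each reaction: C6-C1 and C8-C4. No bond breaks outright. C2-C8 and C6-C7 each drop to a single bond, C1-C4 drops to a single bond, and C7-C2 rises to a double bond. At the transition state of each member the reacting atoms form a ring of six atoms, and the shape is endo.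

The one group that differs stands on C2: a bromine atom in the bromo member, a methoxy group in the methoxy member. C2 is part of neither new bond; it is the neighbour of C8, one end of the new bond C8-C4. Each product is a six-membered carbon ring of C6, C7, C2, C8, C4 and C1, bridged by the oxygen between C6 and C8. Its double bond is C7-C2, and C1 holds the nitro and methyl groups.

A barrier means, for both members, the height above the separated molecules; the geometries come from B3LYP-D3(BJ)/def2-SVP for both levels; at 1.0 kcal/mol or less a gap counts as too close to call; electronic energy and the gas phase hold for every barrier here.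

The bromo member comes to a barrier of 11.2 kcal/mol at B3LYP-D3(BJ)/def2-SVP, the methoxy member to one of 3.5 kcal/mol: the two lie 7.7 kcal/mol apart, and the methoxy member has the lower barrier.

At B3LYP-D3(BJ)/def2-TZVP one finds a barrier of 15.2 kcal/mol for the bromo member and of 7.7 kcal/mol for the methoxy member; between the two lies a gap of 7.5 kcal/mol, the methoxy member being the lower.

Between B3LYP-D3(BJ)/def2-SVP and B3LYP-D3(BJ)/def2-TZVP the two barriers move by +4.0 kcal/mol (the bromo member) and +4.2 kcal/mol (the methoxy member); the gap between the two, counted as the methoxy member's barrier less the bromo member's, changes from -7.7 kcal/mol to -7.5 kcal/mol, by 0.2 kcal/mol.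

For the 3,505 pairs counted in this class, which 3,749 reactions make up, the sizes of the moves have these medians: 4.1 kcal/mol for a barrier, 0.3 kcal/mol for a gap; for eight of ten gaps the move is 0.7 kcal/mol or less; counted over the 2,051 pairs whose gap is called at B3LYP-D3(BJ)/def2-SVP: the same order at B3LYP-D3(BJ)/def2-TZVP in 1,809, the other order in 2, too close to call in 240; the count holds this pair too.

When a further pair of the class is taken up, the gap at B3LYP-D3(BJ)/def2-TZVP is usually found within 0.7 kcal/mol of the gap at B3LYP-D3(BJ)/def2-SVP; a single barrier is another matter: its median move, 4.1 kcal/mol, is at least twice the gap's, 0.3 kcal/mol; what is counted is how the change of level carries through a pair, not the error of either level.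

The gap of this pair moves by 0.2 kcal/mol, which lies within the 0.7 kcal/mol of eight in ten; the methoxy member has the lower barrier at B3LYP-D3(BJ)/def2-SVP and at B3LYP-D3(BJ)/def2-TZVP alike: the order holds.

How often such an estimate holds was counted on some computed cases of the class; for further cases it may hold less often.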